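As drawn, the step reads `c1ccnc2[c:9](c(C(=O)NCc3ccc(F)cc3C(=O)NC)ncc21)[O-:6].c1cc(ccc1[CH2:3][Br:4])F>>O=C(c1cc(F)ccc1CNC(=O)c1[c:9]([O:6][CH2:3]c2ccc(F)cc2)c2c(cn1)cccn2)NC.[Br-:4]`. In the substrate, O6 carries the formal negative charge and is bonded to C9, a ring carbon in a system of two fused six-membered rings, each with one ring nitrogen. One neighbour of C9 is a ring-fusion carbon; the other bears a carboxamide group, whose nitrogen carries a methylene linked to a benzene ring with a fluorine and a methylamide group on it. In the fluorobenzyl bromide, C3 is a methylene carbon bonded to Br4 and to a benzene ring with fluorine in the para position. The drawing shows a halide displacement at carbon by an aryloxide.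

Two drawn bonds change: the new bond O6-C3 forms, and C3-Br4 breaks. On the product side, O6 is an ether oxygen between C9 and C3, and the formal negative charge stands on Br4. C9-O6 is drawn as a single bond on both sides. What can the drawing leave open? How long are O6-C3 and C3-Br4 in the transition structure, and what are their bond orders? Which partner gives electrons there? How high does the barrier lie, and where do the products lie?

The reactant has C3-Br4 at 1.98 Å at the path's reactant end, and the product has O6-C3 of length 1.46 Å at the end of the path. Between these two pictures, the saddle point shows an O6-C3 separation of 1.92 Å and C3-Br4 at 2.60 Å at the saddle point. For the bonding at that point, GFN2-xTB provided both the charges and the Wiberg bond orders. The two drawn bonds carry O6-C3 with a bond order of 0.40 in the transition state and C3-Br4 with a bond order of 0.38. Beside them the calculation places C9-O6 with a bond order of 1.28.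

As for the electrons, the substrate has given up charge at the saddle point, and the fluorobenzyl bromide has taken up charge at the transition state.

Now the energies. For these, the zero is the isolated molecules, with gas-phase free energy (low modes treated after Grimme, 1 atm and 298 K), unless noted. A neural network potential named OrbMol v2 gave energies and structures. This step has a barrier of 18.9 kcal/mol. And the products? The calculation places them at a reaction energy of 17.2 kcal/mol, between the isolated, relaxed molecules of the two sides. The barrier belongs to a single starting conformer. The potential was fitted to ωB97M-V/def2-TZVPD. The uphill reaction energy belongs to the gas phase, where nothing solvates the small halide ion; in a polar solvent such an alkylation as a rule runs downhill.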